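The forecaster's first thought on seeing the two partners went to the charged oxygen: `O(Cc1ccccc1)C(=O)c1c(OC)ccc[c:9]1[O-:5].C=C[CH2:4][Br:8]>>C=C[CH2:4][O:5][c:9]1cccc(OC)c1C(OCc1ccccc1)=O.[Br-:8]`. In kind, the step is a substitution of halide by an aryloxide.

Reading the drawing for myself: O5 is bonded to ring carbon C9 and bears the negative charge, and C4 is the methylene carbon that bears Br8. O5-C4 forms, C4-Br8 breaks, and bromide is the other product.

Now the forecast. The forecaster pictured O5 attacking C4 from the back. It reasoned that electrostatics would hold the anion to the allyl bromide in a bound pair, so that the barrier would be an internal climb from there. The forecaster judged the oxygen a moderately strong nucleophile because its charge would be spread into the ring and toward the ester group. It thought the ester would be twisted by its two ortho neighbours, which would limit its conjugation. The methoxy group was expected to have little effect. The forecaster argued that a delocalized oxygen anion would be much less reactive than an alkoxide. The primary carbon C4 should be easy to reach. The vinyl group should help by overlapping with the p-like orbital at C4, which should lower the barrier relative to a simple primary bromide. Reorganizing the bound pair should cost some energy. The forecaster concluded with one figure for the barrier.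

The step should release energy because bromide would be a much weaker base than the phenoxide. The delocalized nucleophile should reduce that driving force. The forecaster expected a saddle point somewhat early to central. It expected C4-Br8 to be stretched from its normal length and O5-C4 to be long, and it guessed a figure for each.

Now the calculation. The origin of both energies and geometries is OrbMol v2, which is a neural network potential. Energies are gas-phase electronic energy, counted from the complex of both partners, if nothing else is said.

Height comes first: the computation yields a barrier that comes to 12.5 kcal/mol. The blind guess of 11.0 kcal/mol for the barrier turned out 1.5 kcal/mol too low. The barrier is that of one starting conformer.

Next, the geometry of the attack: the computed saddle point has O5-C4-Br8 at 163° in the transition structure. Bond orders (Wiberg) and charges come from GFN2-xTB. Around the reacting atoms the same structure has an O5-C4 bond order of 0.27 in the transition structure, a C4-Br8 bond order of 0.46 and a C9-O5 bond order of 1.33. The substrate has given up charge at the saddle point, and the allyl bromide has taken up charge at the saddle point.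

Last, the distances. For the new bond the computation yields an O5-C4 separation of 1.44 Å at the end of the path, and the saddle point shows O5-C4 of length 2.08 Å at the transition state. The guess of 2.03 Å for O5-C4 came out 0.05 Å too short. The bond that breaks appears with C4-Br8 of length 1.98 Å at the reactant end, and the saddle point has C4-Br8 at 2.49 Å in the transition state. The forecast of 2.36 Å for C4-Br8 was 0.13 Å too short. The potential stands in for ωB97M-V/def2-TZVPD.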